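In the diene `[CH2:1]=[CH:9][C:7](=[CH2:8])Br` the bromine sits on C7, an inner carbon of the four-carbon chain, while the two ends C1 and C8 are plain methylene groups and C9 carries one hydrogen. In its partner `C[N:3](C)/[CH:4]=[CH:6]/C=O` the double bond C4-C6 has a dimethylamino group on C4, through N3, and a formyl group on C6, the two groups standing trans to each other. The labelled reaction is `Br[C:7]([CH:9]=[CH2:1])=[CH2:8].C[N:3](C)/[CH:4]=[CH:6]/C=O>>C[N:3](C)[C@@H:4]1[CH2:1][CH:9]=[C:7](Br)[CH2:8][C@H:6]1C=O`. Two bonds form: C1-C4 closes between the methylene end next to C9 and the carbon that bears the nitrogen, and C8-C6 closes between the methylene end next to the brominated carbon and the carbon that bears the formyl group. Within the diene, C1-C9 drops to a single bond, C7-C8 drops to a single bond, and C9-C7 rises to a double bond. In the partner, C4-C6 drops to a single bond. The product `C[N:3](C)[C@@H:4]1[CH2:1][CH:9]=[C:7](Br)[CH2:8][C@H:6]1C=O` is a cyclohexene whose bromine stands on the new double bond and whose amino and formyl groups stand on neighbouring ring carbons. At the saddle point, six of the seven labelled atoms form a ring, N3 stays outside it, the diene is s-cis and the approach is exo. The saddle point and the minima on both sides were optimised at B3LYP-D3(BJ)/def2-SVP in the gas phase; each further level is a single point on those structures.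

How high is the barrier of this step, and what number does each of the levels attach to it? The convention comes before any energy: barriers are counted from the separated molecules; unless something else is named they are given in electronic energy, in the gas phase, at B3LYP-D3(BJ)/def2-SVP. For the height of the saddle point, with the saddle point and the minima on both sides kept as optimised at B3LYP-D3(BJ)/def2-SVP, the barrier in electronic energy above the separated molecules in the gas phase comes to 16.8 kcal/mol at B3LYP-D3(BJ)/def2-SVP, 28.4 kcal/mol at B3LYP/6-31G(d), 29.6 kcal/mol at B3LYP/def2-SVP and 21.1 kcal/mol at B3LYP-D3(BJ)/def2-TZVP.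

What does each level give for the energy of the ring closure as a whole? The geometry's own level yields a reaction energy in electronic energy between the separate, relaxed molecules of the two sides at B3LYP-D3(BJ)/def2-SVP in the gas phase that comes to -29.4 kcal/mol. The first single point returns a reaction energy in electronic energy between the separate, relaxed molecules of the two sides at B3LYP/6-31G(d)//B3LYP-D3(BJ)/def2-SVP in the gas phase that comes to -21.5 kcal/mol. Next stands a reaction energy in electronic energy between the separate, relaxed molecules of the two sides at B3LYP/def2-SVP//B3LYP-D3(BJ)/def2-SVP in the gas phase that comes to -19.9 kcal/mol. The last of the four levels has a reaction energy in electronic energy between the separate, relaxed molecules of the two sides at B3LYP-D3(BJ)/def2-TZVP//B3LYP-D3(BJ)/def2-SVP in the gas phase that comes to -22.8 kcal/mol.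

How large are the shifts of the barrier against the geometry's own level? For the first single point, in electronic energy in the gas phase, the change from B3LYP-D3(BJ)/def2-SVP to B3LYP/6-31G(d)//B3LYP-D3(BJ)/def2-SVP raises the barrier, counted from the separated molecules, by 11.7 kcal/mol. As for the dispersion term, at B3LYP-D3(BJ)/def2-SVP, in electronic energy, the D3(BJ) dispersion term lowers the barrier, counted from the separated molecules, by 12.9 kcal/mol. For the last level, in electronic energy in the gas phase, the change from B3LYP-D3(BJ)/def2-SVP to B3LYP-D3(BJ)/def2-TZVP//B3LYP-D3(BJ)/def2-SVP raises the barrier, counted from the separated molecules, by 4.3 kcal/mol. Outside that comparison, for steps of this kind the more reliable ωB97M-V/def2-TZVP puts the reaction energy about 10 kcal/mol lower than B3LYP-D3(BJ)/def2-TZVP does, which would make it about -33 kcal/mol for this step. ωB97M-V/def2-TZVP also gives this step a barrier of 22.8 kcal/mol.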